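`CC(Cl)=[C:7]=[O:4].CC(C)[C:6](C)=[C:3]=O`

Two bonds have to be made, C6-C7 and C3-O4, in `CC(Cl)=[C:7]=[O:4].CC(C)[C:6](C)=[C:3]=O>>C/C(Cl)=[C:7]1/[O:4][C:3](=O)[C@@:6]1(C)C(C)C`. The step drawn here, read from left to right, is a [2+2] cycloaddition of two ketenes to a 4-alkylidene beta-lactone (the diketene type). No bond breaks outright; C6-C3 drops to a single bond, and C7-O4 drops to a single bond. In `CC(Cl)=[C:7]=[O:4]`, C7 is the central carbon of the ketene: it carries O4 by a double bond and, on its other side, a double bond to the carbon that bears a chlorine atom and a methyl group. That substituted carbon has no label and stands outside the list of changes; its double bond to C7 is present on both sides of the arrow. In `C[C:6](=[C:3]=O)C(C)C`, C3 is the central carbon, double-bonded to its own oxygen and to C6, and C6 is the terminal carbon, bearing a methyl group and an isopropyl group. C6-C7 links the central carbon of the chlorinated ketene to the terminal carbon of its partner, and C3-O4 links the oxygen of the chlorinated ketene to the central carbon of its partner. The product holds a four-membered ring of C7, O4, C3 and C6. In that ring C3 is a carbonyl carbon bearing O4 and C6; C7 bears O4, C6 and the exocyclic double bond to the carbon with chlorine and methyl; C6 is a quaternary stereocentre with methyl, isopropyl, C3 and C7. Electronic energies in the gas phase, barriers from the separated molecules; both levels on geometries from B3LYP-D3(BJ)/def2-SVP. At B3LYP/def2-SVP this step's barrier is 23.6 kcal/mol, at B3LYP-D3(BJ)/def2-SVP 14.9 kcal/mol: a move by -8.7 kcal/mol. For that change the class's median is -6.1 kcal/mol over 266 steps computed alike; eight of ten lie between -7.6 kcal/mol and -4.8 kcal/mol; this step lies under the lower end of that span. Add the class's median to a barrier at B3LYP/def2-SVP: in eight of ten or more of these steps the sum lay within 1.5 kcal/mol of the barrier at B3LYP-D3(BJ)/def2-SVP; on a next step of the class allow for as much. On this step itself 23.6 kcal/mol with the median added gives 17.5 kcal/mol, 2.6 kcal/mol from the 14.9 kcal/mol at B3LYP-D3(BJ)/def2-SVP: outside that allowance.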